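Drawn as `C[C@]1(CCO)[O:1][CH2:3]1>>C[C@]1(CCO)[O+:1]=[C-:3]1.[H][H]`, the reactant carries a methylene group, C3 with H3a and H3b, next to a ring oxygen, O1. A hydrogen-hydrogen bond forms, two carbon-hydrogen bonds break and a carbon-oxygen single bond becomes a double bond: this pattern the step shares with the other members of its class, steps that start from one molecule, all from two public data sets, all recomputed at one level. For the class it counts which bonds change and which of them share an atom, nothing else in the molecule; no member has more than 8 non-hydrogen atoms. The reactant `C[C@@]1(CCO)[CH2:3][O:1]1` is an epoxide: a three-membered ring of one oxygen and two carbons. C3 is the unsubstituted ring carbon; it bears H3a and H3b and has its two ring bonds, one to O1 and one to the other ring carbon. That other carbon, bonded to C3 and to O1, is a quaternary stereocentre: it bears a methyl group and a two-carbon chain that ends in a hydroxyl group. O1 has two bonds, both within the ring. H3a and H3b stand on one carbon: the bond H3a-H3b forms between these two atoms, and C3-H3a and C3-H3b break in the same step. At the saddle point three of the four named atoms form a ring, and the other labelled atom lies outside it. The bond C3-O1 rises to a double bond in the product `C[C@@]1(CCO)[C-:3]=[O+:1]1`, where C3, bonded to O1 and the quaternary carbon alone, bears a formal negative charge and O1 a formal positive charge; the second product is `[H][H]`. In this class one molecule passes through the saddle point; level, geometries and harmonic frequencies: B3LYP-D3(BJ)/def2-SVP; an ideal gas, 298.15 K, 1 atm; barriers count from the minimum at the reactant end of the path. A Gibbs free energy of activation adds to the electronic barrier the changes in zero-point energy, thermal enthalpy and, times minus the temperature, entropy. In free energy the barrier of this step reads 86.2 kcal/mol, in electronic energy 93.8 kcal/mol: they differ by the correction, -7.6 kcal/mol. -1.2 kcal/mol is the entropy term by itself: translation and nearly all rotation of the single molecule carry through to the saddle point unchanged. 64 steps of the class are counted: their median correction is -6.5 kcal/mol, and four of five run from -7.2 kcal/mol to -6.1 kcal/mol; this step's correction lies under that range. On a further step of the class take 6.5 kcal/mol off the electronic barrier and keep a margin of 0.7 kcal/mol: that held in at least four of five counted steps. Tried on this step: 93.8 kcal/mol with 6.5 kcal/mol taken off comes to 87.3 kcal/mol; the calculation gives 86.2 kcal/mol: 1.1 kcal/mol off, outside the margin.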